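`C/[N:5]=[C:4](CC#N)/[CH:6]=[C:9](/C)[O:2][C:7](C)=O`

A: N5 carries a methyl group and C4 a side chain ending in the cyano group. C6 bears one hydrogen, C9 bears a methyl group and O2, and O2 carries an acetyl group whose carbonyl carbon is C7. The step as drawn is `C/[N:5]=[C:4](CC#N)/[CH:6]=[C:9](/C)[O:2][C:7](C)=O>>C[N:5](/[C:4](CC#N)=[CH:6]\[C:9](C)=[O:2])[C:7](C)=O`. The step drawn here, read from left to right, is a 1,5-shift of an acyl group from oxygen to nitrogen.

B: Which bonds have to change?

A: N5-C7 forms and O2-C7 breaks. C4-C6 and C9-O2 each rise to a double bond, while N5-C4 and C6-C9 each drop to a single bond.

B: What would one expect from the structures alone?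

A: The forecaster reasoned that the imine nitrogen was a reasonable nucleophile and that the acetate carbonyl was a reasonable electrophile. It expected the leaving oxygen to depart as an increasingly stabilized fragment. Against that the forecaster argued that the carbonyl carbon would have to pyramidalize with no external acid or base to help. For the overall change, the forecaster judged that the amide and the ketone carbonyl would be stronger than the ester and imine they replaced. It expected the step to run downhill.

B: Then how high is the saddle point?

A: What follows is electronic energy at ωB97M-V/def2-TZVP on geometries from B3LYP-D3(BJ)/def2-SVP in the gas phase wherever nothing else is named, with each barrier counted from the reactant at its lowest located minimum. The calculation gives a 10.4 kcal/mol barrier in electronic energy above the reactant at its lowest located minimum at ωB97M-V/def2-TZVP//B3LYP-D3(BJ)/def2-SVP in the gas phase. The blind forecast of 24.0 kcal/mol for the barrier in electronic energy above the reactant at its lowest located minimum at ωB97M-V/def2-TZVP//B3LYP-D3(BJ)/def2-SVP in the gas phase came out 13.6 kcal/mol too high.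

B: And the vibrations?

A: Zero-point energy is the vibrational energy that a molecule keeps even in its lowest vibrational state. Counting it leaves a 10.1 kcal/mol barrier in electronic energy with zero-point energy above the reactant at its lowest located minimum at ωB97M-V/def2-TZVP//B3LYP-D3(BJ)/def2-SVP in the gas phase. Next comes a 9.4 kcal/mol barrier in enthalpy above the reactant at its lowest located minimum at ωB97M-V/def2-TZVP//B3LYP-D3(BJ)/def2-SVP in the gas phase.

B: Now free energy.

A: The harmonic treatment yields a 12.3 kcal/mol barrier in free energy (harmonic, 1 atm) above the reactant at its lowest located minimum at ωB97M-V/def2-TZVP//B3LYP-D3(BJ)/def2-SVP in the gas phase. The treatment of the low modes yields an 11.3 kcal/mol barrier in free energy (low modes after Grimme, 1 atm) above the reactant at its lowest located minimum at ωB97M-V/def2-TZVP//B3LYP-D3(BJ)/def2-SVP in the gas phase.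

B: What does the standard state do?

A: The harmonic figure becomes a 12.3 kcal/mol barrier in free energy (harmonic, 1 M) above the reactant at its lowest located minimum at ωB97M-V/def2-TZVP//B3LYP-D3(BJ)/def2-SVP in the gas phase. The low-mode figure becomes an 11.3 kcal/mol barrier in free energy (low modes after Grimme, 1 M) above the reactant at its lowest located minimum at ωB97M-V/def2-TZVP//B3LYP-D3(BJ)/def2-SVP in the gas phase.

B: Does the count have another starting point?

A: The path has an end of its own, and from there the calculation finds a 5.3 kcal/mol barrier in electronic energy above the minimum at the reactant end of the path at ωB97M-V/def2-TZVP//B3LYP-D3(BJ)/def2-SVP in the gas phase.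

B: Where does the step lead?

A: The path shows a -12.7 kcal/mol reaction energy in electronic energy between the minima at the two ends of the path at ωB97M-V/def2-TZVP//B3LYP-D3(BJ)/def2-SVP in the gas phase. The geometry method shows a -13.9 kcal/mol reaction energy in electronic energy between the minima at the two ends of the path at B3LYP-D3(BJ)/def2-SVP in the gas phase. The step also has a -10.3 kcal/mol reaction energy in electronic energy between the separate, relaxed molecules of the two sides at ωB97M-V/def2-TZVP//B3LYP-D3(BJ)/def2-SVP in the gas phase. The blind forecast of -15.0 kcal/mol for the reaction energy in electronic energy between the separate, relaxed molecules of the two sides at ωB97M-V/def2-TZVP//B3LYP-D3(BJ)/def2-SVP in the gas phase came out 4.7 kcal/mol too low.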